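`C[C:1]1=[CH:7][C:2](=O)[C@:8]1(C)Oc1ccccc1`

Bonds to be broken or remade, by label: C2-C8, C2-C7, C1-C8 and C7-C1, all in this reaction: `C[C:1]1=[CH:7][C:2](=O)[C@:8]1(C)Oc1ccccc1>>C/[C:1]([CH:7]=[C:2]=O)=[C:8](\C)Oc1ccccc1`. As drawn, from left to right, this step is an electrocyclic ring opening of a cyclobutenone to a vinylketene.

Start with the left-hand molecule. Its four-membered ring runs C1, C7, C2, C8 and back to C1. C1 bears a methyl group and is double-bonded to C7. C7 bears one hydrogen. C2 is the ring's carbonyl carbon: a double bond to its oxygen, plus ring bonds to C7 and C8. C8 carries no hydrogen. It is bonded to C1 and C2 in the ring and bears a methyl group and a phenoxy group, and the stereo mark of the drawing stands on this atom. So the reacting atoms are all four ring carbons, and the substituents on the ring are the two methyl groups and the phenoxy group.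

Now the changes. C2-C8 breaks, and this is the one bond that breaks; the ring opens there. No new connection appears between atoms that started apart. C2-C7 rises to a double bond. C1-C8 rises to a double bond. C7-C1 drops to a single bond.

What is new on the right is an open chain with two double-bond units. C2 now bears two double bonds, one to its oxygen and one to C7, and that is the ketene end. C8 is now a trigonal alkene carbon, with its methyl group and its phenoxy group still attached and a double bond to C1. The drawing fixes the geometry of that double bond: the two methyl groups stand on one side, the phenoxy group and C7 on the other. The oxygen of the phenoxy group stays bonded to C8 throughout, and its benzene ring takes no part in the bond changes.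

Counted from the reactant at its lowest located minimum; in this class one molecule passes through the saddle point; all at B3LYP-D3(BJ)/def2-SVP, geometries and harmonic frequencies too, as an ideal gas at 298.15 K and 1 atm. A Gibbs free energy of activation adds to the electronic barrier the changes in zero-point energy, thermal enthalpy and, times minus the temperature, entropy. This reaction's barrier: 36.0 kcal/mol in electronic energy, 32.2 kcal/mol in free energy; the correction is -3.8 kcal/mol. By itself the entropy term is -1.7 kcal/mol: on one molecule's way to the saddle point, translation and nearly all rotation stay as they were. In the 606 reactions counted for this class the median correction is -1.8 kcal/mol, four in five from -2.4 kcal/mol to -1.3 kcal/mol; here it lies under that range. What to try on a further reaction of the class: take off 1.8 kcal/mol, allow a margin of 0.6 kcal/mol; at least four cases in five stayed inside that. Here: 34.2 kcal/mol with the median correction, 32.2 kcal/mol by the calculation: 2.0 kcal/mol apart, outside the margin.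

How often such an estimate holds was counted on some computed cases of the class; for further cases it may hold less often.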